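Let us start with the structures as drawn: `CC(=O)[N-:1][N+:5](C)=[CH2:2].c1cc(C[C:3]#[CH:9])co1>>CC(=O)[N:1]1[N:5](C)[CH2:2][C:3](Cc2ccoc2)=[CH:9]1`. In the azomethine imine an acetyl group sits on N1, which carries the negative formal charge. N5 carries the positive formal charge and a methyl group, and it is double-bonded to the methylene end C2. In the alkyne, C9 carries a hydrogen and C3 a methylene group joined to a furan ring.

What has to happen? Two bonds form: C2-C3 and N1-C9. C2-N5 drops to a single bond, and C3-C9 drops to a double bond. The product carries a new five-membered ring.

The step drawn here, read from left to right, is a 1,3-dipolar cycloaddition of an azomethine imine to an alkyne.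

So what is open? How high is the barrier of this step? And when you say "the barrier", which kind of energy do you mean, and where do you begin the count? We need a convention before any figure. Unless something else is named, an energy here is an electronic energy at ωB97M-V/def2-TZVP on geometries from B3LYP-D3(BJ)/def2-SVP in the gas phase and a barrier is counted from the separated molecules.

The calculation gives this step a barrier that comes to 9.7 kcal/mol above the separated molecules, in electronic energy at ωB97M-V/def2-TZVP//B3LYP-D3(BJ)/def2-SVP in the gas phase. Is that the only figure you can quote? Take one kind of energy at a time. Bring in the zero-point energy and you arrive at a barrier that comes to 10.8 kcal/mol above the separated molecules, in electronic energy with zero-point energy at ωB97M-V/def2-TZVP//B3LYP-D3(BJ)/def2-SVP in the gas phase.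

The enthalpy of activation is the difference in enthalpy between the transition state and the starting point of the count, with the thermal terms of the molecular motions included. Here the step has a barrier that comes to 10.3 kcal/mol above the separated molecules, in enthalpy at ωB97M-V/def2-TZVP//B3LYP-D3(BJ)/def2-SVP in the gas phase.

And free energy? The computed value is a barrier that comes to 23.9 kcal/mol above the separated molecules, in free energy (harmonic, 1 atm) at ωB97M-V/def2-TZVP//B3LYP-D3(BJ)/def2-SVP in the gas phase. Change the treatment of the low modes and you get a barrier that comes to 24.7 kcal/mol above the separated molecules, in free energy (low modes after Grimme, 1 atm) at ωB97M-V/def2-TZVP//B3LYP-D3(BJ)/def2-SVP in the gas phase. Now change the standard state as well. The harmonic treatment then brings a barrier that comes to 22.0 kcal/mol above the separated molecules, in free energy (harmonic, 1 M) at ωB97M-V/def2-TZVP//B3LYP-D3(BJ)/def2-SVP in the gas phase. The other treatment brings a barrier that comes to 22.8 kcal/mol above the separated molecules, in free energy (low modes after Grimme, 1 M) at ωB97M-V/def2-TZVP//B3LYP-D3(BJ)/def2-SVP in the gas phase.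

Now, where do you begin the count? The two partners also form a complex, and that minimum stands at the reactant end of the path. Begin there and you get a barrier that comes to 16.2 kcal/mol above the complex of the two partners, in electronic energy at ωB97M-V/def2-TZVP//B3LYP-D3(BJ)/def2-SVP in the gas phase. From the same start, enthalpy brings a barrier that comes to 15.5 kcal/mol above the complex of the two partners, in enthalpy at ωB97M-V/def2-TZVP//B3LYP-D3(BJ)/def2-SVP in the gas phase. Free energy brings a barrier that comes to 19.2 kcal/mol above the complex of the two partners, in free energy (harmonic, 1 M) at ωB97M-V/def2-TZVP//B3LYP-D3(BJ)/def2-SVP in the gas phase. With the other treatment of the low modes you have a barrier that comes to 18.0 kcal/mol above the complex of the two partners, in free energy (low modes after Grimme, 1 M) at ωB97M-V/def2-TZVP//B3LYP-D3(BJ)/def2-SVP in the gas phase.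

Where does the step lead?

The step has a reaction energy that comes to -55.3 kcal/mol between the minima at the two ends of the path, in electronic energy at ωB97M-V/def2-TZVP//B3LYP-D3(BJ)/def2-SVP in the gas phase.

The geometry level gives a reaction energy that comes to -55.7 kcal/mol between the minima at the two ends of the path, in electronic energy at B3LYP-D3(BJ)/def2-SVP in the gas phase.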